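`[CoH:3]<-1(<-[C-]#[O+])(<-[CH:1](Cn2c3c(n(-c4nc(C)ccc4)c2=O)nccc3)=[CH2:2]1)(<-[C-:5]#[O+])<-[C-]#[O+]`

Start with what stays put. On both sides of this step you find the same fused pair of rings, a five-membered cyclic urea joined to a pyridine ring, and a methylpyridine ring sits on one urea nitrogen. A methylene group ties the other urea nitrogen to C1, and that tether stays untouched as well. Here is the step: `[CoH:3]<-1(<-[C-]#[O+])(<-[CH:1](Cn2c3c(n(-c4nc(C)ccc4)c2=O)nccc3)=[CH2:2]1)(<-[C-:5]#[O+])<-[C-]#[O+]>>[Co:3](<-[C-:5]#[O+])([C@@H:1](Cn1c(=O)n(c2c1cccn2)-c1nc(C)ccc1)[CH3:2])(<-[C-]#[O+])<-[C-]#[O+]`

What happens here is an insertion of an alkene into a cobalt-hydrogen bond that gives the branched alkyl.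

Now read the start. What sits on the metal? In the starting complex Co3 holds three carbon monoxide ligands. Besides those, Co3 carries H3 and holds the alkene C1-C2 side-on. At the end, C1 is an alkyl carbon bonded to Co3, to the tether and to C2, which has become a methyl group. One carbonyl ligand has its carbon labelled C5, and you will want to follow it. Which atoms move? C2-H3 forms while Co3-H3 and Co3-C2 turn into an agostic contact.

The neural network potential OrbMol v2 provided both geometries and energies; OrbMol v2 was fitted to ωB97M-V/def2-TZVPD, and a small network taught at that level on similar steps corrected energies and geometries alike.

The drawing leaves several things open, and you can put them as questions. How does the alkene stand at the start? The alkene starts lined up with the bond from Co3 to H3. What happens to the carbonyl carbon C5? At the start C5 stands opposite H3 on Co3, and at the end it stands beside H3. Does the metal let go of the new methyl group? Though it is not drawn, at the end H3 and C2 are still held by Co3, an agostic contact. Which spin state applies? All three points were computed with paired spins, as a singlet. How many ligand arrangements are there to consider? One arrangement of the ligands was computed. And the rest of the molecule? No other reactive group of the molecule was tested.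

Let us walk through the shape. What does the new bond do? At the saddle point C2-H3 is 1.69 Å, in the second minimum 1.16 Å. What about the old partner of the hydrogen? Co3-H3 reads 1.49 Å in the transition state, against 1.47 Å in the first minimum and 1.76 Å in the second minimum. And the metal with the alkene end that takes the hydrogen? In the first minimum Co3-C2 is 2.21 Å, at the saddle point 2.14 Å, in the second minimum 2.21 Å. What happens inside the alkene? C1-C2 moves from 1.36 Å in the first minimum to 1.39 Å at the transition state and to 1.50 Å in the second minimum. How does the metal hold the carbon it keeps? Co3-C1 moves from 2.09 Å in the transition state to 1.96 Å in the second minimum. What do the angles read at the saddle? At the transition state the angle C1-Co3-H3 comes to 90°, and at the saddle point the angle Co3-H3-C2 comes to 84°.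

Now for the energies. Counting starts at the first minimum, with gas-phase electronic energy. The step asks you for a climb of 1.1 kcal/mol to the saddle point. The barrier belongs to one starting conformer. Counted from the start, the final form is 9.0 kcal/mol lower. What do you keep in mind as you read these energies? In one direction, forward or back, the barrier is near the error of the method. Zero-point energy is left out of the electronic energies, and a hydrogen moves in this step. Which carbon ends on cobalt was set by the drawing and not found by the calculation.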